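`CC[n:5]1[n:2][c:3](C)[o:6][c:8]1=O`

The question: which bonds does this ring lose on giving up carbon dioxide, and what stands on each side of the step? As drawn, an ethyl group sits on N5 and a methyl group on C3, while C8 bears a carbonyl oxygen, in the step `CC[n:5]1[n:2][c:3](C)[o:6][c:8]1=O>>CC[N-:5][N+:2]#[C:3]C.O=[C:8]=[O:6]`. The step drawn here, read from left to right, is a loss of carbon dioxide from a 1,3,4-oxadiazol-2(3H)-one to a nitrile imine. The reactant is a five-membered ring of two nitrogens, two carbons and one oxygen. Its atoms run N5, N2, C3, O6, C8 and back to N5. The product side holds two separate molecules. One is the nitrile imine, an open chain with a formal positive charge on N2 and a formal negative charge on N5. The other is carbon dioxide, made up of C8, O6 and the carbonyl oxygen. C3-O6 breaks and N5-C8 breaks. No pair of atoms on the product side is bonded that was unbonded in the ring. C8-O6 rises to a double bond. C3-N2, a double bond in the ring, is a triple bond in the nitrile imine. One set of geometries, optimised at B3LYP-D3(BJ)/def2-SVP, serves both levels; all energies are electronic energies in the gas phase; by reaction energy is meant the difference between the separate, relaxed molecules of the two sides. This step's reaction energy is 46.4 kcal/mol at B3LYP/def2-SVP and 50.6 kcal/mol at B3LYP-D3(BJ)/def2-SVP: the reaction energy shifts by +4.2 kcal/mol. In this class, with 111 steps counted, the same change of level shifts the reaction energy by +4.6 kcal/mol in the median, by +3.9 kcal/mol to +5.1 kcal/mol in eight of ten; among those counted, this step lies inside that span. As to a further step of the class, the reaction energy at B3LYP-D3(BJ)/def2-SVP is estimated as the one at B3LYP/def2-SVP plus 4.6 kcal/mol, give or take 0.7 kcal/mol, that span's farthest reach from its median; such a margin covers the move from one level to the other and says nothing of the error left at the second. For this step the rule yields 46.4 kcal/mol plus 4.6 kcal/mol, that is 51.0 kcal/mol; the value computed at B3LYP-D3(BJ)/def2-SVP is 50.6 kcal/mol, a gap of 0.4 kcal/mol, inside the margin.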